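We begin with what the forecaster can see and what it cannot: it has this drawing on our board, `O1c2ccc([C@@H]3CCCN3CC(Cn3c([c:9]([Cl:3])c(cn3)Cl)=O)=O)cc2OCC1.c1ccn[n-:1]1>>c1[n:1](-[c:9]2c(Cl)cnn(CC(CN3CCC[C@H]3c3ccc4OCCOc4c3)=O)c2=O)ncc1.[Cl-:3]`, along with the bonds that change, and it has no number of the calculation. The step is an attack of an anionic nucleophile on an aromatic carbon that bears a halogen. Let us read the drawing together. The substrate has a six-membered ring with two adjacent nitrogens, a ring carbonyl and two carbons that bear chlorine. C9 is one of those carbons, and it bears Cl3. The pyrazolide carries its negative formal charge on N1. Between the two sides of the board, C9-N1 forms and C9-Cl3 breaks.

Now the reasoning from the structures. The forecaster reasoned that C9 should be strongly electrophilic, because it mistakenly thought the ring carbonyl beside C9 could carry the incoming negative charge, which in fact spreads onto the other chlorine-bearing carbon and the ring's imine-type nitrogen. It expected the neighbouring chlorine to add withdrawal. The forecaster judged the pyrazolide to be a stabilized anion that would be reactive all the same. The forecaster argued that the anion would sit bound against the side chain of the substrate. It expected part of that binding to be given up at C9, and that cost should add to the barrier. The forecaster pictured C9-N1 as partly formed at the saddle point. It expected C9-Cl3 to be stretched there, because the chloride should leave mainly once the nitrogen has bonded.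

We turn to the calculation. The neural network potential OrbMol v2 produced both geometries and energies. For what comes next we fix the setting: gas-phase free energy (low modes treated after Grimme, 298 K, 1 atm), with barriers counted from the two partners' complex, unless noted. The calculation gives this step a 9.4 kcal/mol barrier. The blind forecast of 8.0 kcal/mol for the barrier was 1.4 kcal/mol too low. This step carries a reaction energy that comes to -24.6 kcal/mol between the minima at either end, the products staying together as one complex. The path was traced from one starting conformer.

Let us look at the bonds themselves. The charges and the Wiberg bond orders are those of GFN2-xTB. The two changing bonds show a bond order of 0.38 for C9-N1 at the saddle point and a bond order of 0.96 for C9-Cl3. On the two partners, the substrate has taken up charge at the transition state, and the pyrazolide has given up charge at the transition state.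

We take the carbon-nitrogen bond in lengths. The product shows a C9-N1 distance of 1.40 Å at the path's end, and the computed saddle point shows C9-N1 at 1.98 Å at the saddle point. The guess of 1.90 Å for C9-N1 ended up 0.08 Å too short.

That leaves the carbon-chlorine bond. The substrate shows C9-Cl3 at 1.70 Å at the start of the path, and the saddle point shows C9-Cl3 of length 1.74 Å at the saddle point. The guess of 1.95 Å for C9-Cl3 proved 0.21 Å too long. The potential imitates ωB97M-V in def2-TZVPD. The energy of the saddle point was lowered by three tenths of a kcal/mol, a shift fitted to DFT on like steps.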